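What has to be known about this step, and what can be read straight from the structures? Begin at the reactant end, where every bond still stands as drawn. One partner is `N/[CH:4]=[N:6]/[C-:8]=[NH2+]`, a chain in which C4 is doubly bonded to N6, N6 is singly bonded to C8, and C8 carries a formal negative charge beside a positively charged nitrogen end. The other partner is `O=[CH2:1]`, whose carbonyl carbon C1 holds the hydrogen H1. The product is `N/[CH:8]=[N:6]/[CH:4](N)[CH:1]=O`.

Setting the drawings side by side gives the list of changes. C8-H1 forms. C4-C1 forms. C1-H1 breaks. Within the chain, C4-N6 drops to a single bond, as does the bond from C8 to its terminal nitrogen, and C8-N6 rises to a double bond. The hydrogen thus leaves the aldehyde carbon for the chain's carbanion carbon, and the aldehyde carbon is joined to the other carbon of the chain. The reacting atoms C1, H1, C8, N6 and C4 form a ring of five atoms at the transition state.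

The drawings leave several things open. Does the path contain an intermediate? Where on it does the transition state lie? How high is the barrier? How long are the three bonds at a given place on the way?

Two conventions are needed in advance. For energies: unless something else is named, an energy here is an electronic energy at B3LYP-D3(BJ)/def2-SVP in the gas phase, and a barrier is counted from the complex of the two partners. For the bonds: the bond orders are of Wiberg's kind, in the IAO basis.

On the shape of the path, the calculation finds that the path runs in one stage.

Now walk along it. The things to look at are the gap between H1 and C8, the gap between C1 and C4, and the grip of C1 on its hydrogen. 25% into the stretch of the path in which the bonds change, the electronic energy at B3LYP-D3(BJ)/def2-SVP in the gas phase stands at 11.0 kcal/mol above the complex of the two partners; C8-H1 is 1.89 Å long (bond order 0.10), C4-C1 is 2.52 Å long (0.07), C1-H1 is 1.12 Å long (0.83).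

The next place worth stopping at is the top of the profile, so its position has to be known. In the computed path, the transition state lies at 58% of the stretch of the path in which the bonds change. The same three contacts are the ones to inspect there. 58% into the stretch of the path in which the bonds change, the electronic energy at B3LYP-D3(BJ)/def2-SVP in the gas phase stands at 20.6 kcal/mol above the complex of the two partners; C8-H1 is 1.49 Å long (bond order 0.37), C4-C1 is 2.17 Å long (0.31), C1-H1 is 1.31 Å long (0.54).

How is that position to be judged against the bond changes themselves? By the computed bond orders, judged by how far the bond changes have come, the transition state is early.

At which place does each bond pass the midpoint of its change? For the hydrogen's new bond, C8-H1 reaches half of its change at 60% of the stretch of the path in which the bonds change. For its old bond, C1-H1 reaches half of its change at 60% of that stretch. For the carbon-carbon bond, C4-C1 reaches half of its change at 65% of that stretch.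

What remains is the height. The path's own top corresponds to a 20.6 kcal/mol barrier in electronic energy above the complex of the two partners at B3LYP-D3(BJ)/def2-SVP in the gas phase. A sceptic asks for a second opinion on the same geometries, and that opinion is a 26.1 kcal/mol barrier in electronic energy above the complex of the two partners at ωB97M-V/def2-TZVP//B3LYP-D3(BJ)/def2-SVP in the gas phase.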